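What has to be known is what reacts: `CS/[CH:9]=[CH:1]/[CH:7]=[CH2:5].CO/[CH:3]=[CH:6]/C=O>>CO[C@@H:3]1[C@@H:9](SC)[CH:1]=[CH:7][CH2:5][C@H:6]1C=O`. The forecaster thought that the methylthio group on C9 would push electron density out to C5 at the far terminus of the diene. The forecaster mistook C6 next to the aldehyde for the dienophile's electron-poor carbon, which is in fact C3, and therefore expected C5 to pair with C6. On that premise, the forecaster judged the other pairing of C9 with C3 to be electronically less favourable. It reasoned that the methoxy group on C3 would push density toward C6 and leave C3 a poorer electrophile. The C5-C6 distance should be clearly the shorter one at the transition state, and the C9-C3 distance should remain long. The forecaster also reasoned that the methoxy group would blunt the dienophile as an acceptor and push the barrier up. The cost of bringing two molecules together should add to the free-energy barrier as well. With one bond still long and the other barely begun, the transition state should be early.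

Each of these claims needs a test. The step drawn here, read from left to right, is a Diels-Alder reaction. Partner A is `[CH2:5]=[CH:7]/[CH:1]=[CH:9]/SC`, which bears C1, C5, C7 and C9, and partner B is `CO/[CH:3]=[CH:6]/C=O`, which bears C3 and C6. Two bonds form, C5-C6 and C9-C3, and a six-membered ring closes. C7-C1 gains double-bond character, while C1-C9, C5-C7 and C6-C3 each drop to a single bond.

Is this one event or two? The path has a single stage, and along the path C9-C3 and C5-C6 change together. The saddle point between the two ends has a single imaginary frequency of 538i cm-1.

What do the forming bonds measure there? The optimised structure has a C5-C6 distance of 2.20 Å at the transition state. The forecast of 2.15 Å for C5-C6 proved 0.05 Å too short, which counts as a hit. Across the substituted end the structure shows a C9-C3 distance of 2.20 Å. The forecast of 2.75 Å for C9-C3 proved 0.55 Å too long. How much contraction remains? The finished ring has a C5-C6 distance of 1.53 Å at the product end of the path and a C9-C3 distance of 1.56 Å.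

A distance alone leaves open how much bond is present, so a second measure is needed. The bond orders are of Wiberg's kind, in the IAO basis and the charges are IAO charges, at B3LYP-D3(BJ)/def2-SVP. The new links have C5-C6 with a bond order of 0.37 at the transition state and C9-C3 with a bond order of 0.40. Along the chain of partner A the structure has C1-C9 with a bond order of 1.40, C7-C1 with a bond order of 1.43 and C5-C7 with a bond order of 1.44. The remaining bond of partner B stands with C6-C3 with a bond order of 1.32. How far has each new link come? C5-C6 has made 37% of its change in bond order, and C9-C3 has made 41% of its change in bond order. On average the two forming bonds stand at 39% of their change in bond order. As to the place of the saddle point along the path, the blind forecast that the transition state would be early holds: the transition state is early.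

Which pair of frontier orbitals stands closer? The gap from the HOMO of partner B to the LUMO of partner A at B3LYP-D3(BJ)/def2-SVP, 5.8 eV, is larger than the gap from the HOMO of partner A to the LUMO of partner B at B3LYP-D3(BJ)/def2-SVP, 4.1 eV. And how much charge has crossed between the molecules at the saddle point? Partner A has given up 0.04 e of charge at the transition state, and partner B has taken up 0.04 e of charge at the transition state.

That leaves the question of cost. Unless something else is named, barriers are counted from the separated molecules and given in free energy (low modes after Grimme, 1 M), in the gas phase, at ωB97M-V/def2-TZVP//B3LYP-D3(BJ)/def2-SVP. The transition state computed for this step is the endo one. Each partner has to be pulled out of its relaxed shape. The electronic distortion energy of partner A at B3LYP-D3(BJ)/def2-SVP in the gas phase, 24.3 kcal/mol, is larger than that of partner B, 16.6 kcal/mol. Set against this comes an electronic interaction energy of -25.2 kcal/mol between the two distorted partners at the transition state at B3LYP-D3(BJ)/def2-SVP in the gas phase. The 24.3 kcal/mol of electronic energy to distort partner A, the 16.6 kcal/mol of electronic energy to distort partner B and the electronic interaction energy of -25.2 kcal/mol between them add up to the barrier of 15.7 kcal/mol in electronic energy above the separated molecules at B3LYP-D3(BJ)/def2-SVP in the gas phase. Across the whole step the calculation has a reaction energy of -17.6 kcal/mol between the separate, relaxed molecules of the two sides, in free energy (low modes after Grimme, 1 M) at ωB97M-V/def2-TZVP//B3LYP-D3(BJ)/def2-SVP in the gas phase. One figure is still missing, the climb in free energy. The step costs a 37.4 kcal/mol barrier above the separated molecules, in free energy (low modes after Grimme, 1 M) at ωB97M-V/def2-TZVP//B3LYP-D3(BJ)/def2-SVP in the gas phase. The blind forecast of 24.0 kcal/mol for the barrier in free energy (low modes after Grimme, 1 M) above the separated molecules at ωB97M-V/def2-TZVP//B3LYP-D3(BJ)/def2-SVP in the gas phase proved 13.4 kcal/mol too low.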